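`C[C:7]1=[C:3](c2cccc(F)c2)[C@@H:2]2CC[C@H:5]1[C:9]2=[O:1]>>C[C:7]1=[CH:5]CC[CH:2]=[C:3]1c1cccc(F)c1.[C-:9]#[O+:1]`

`C[C:7]1=[C:3](OC(F)(F)F)[C@H:2]2CC[C@@H:5]1[C:9]2=[O:1]>>C[C:7]1=[CH:5]CC[CH:2]=[C:3]1OC(F)(F)F.[C-:9]#[O+:1]`

The pair shown is made of two reactions of a single class: from left to right as drawn, a cheletropic loss of carbon monoxide from a cyclic ketone to a diene each time.

Same in both: the left-hand side is one molecule, a bridged bicyclic ketone, and the right-hand side is two molecules, a diene with a six-membered ring and carbon monoxide. On the left, the carbonyl carbon C9 is a one-atom bridge between the bridgeheads C2 and C5, with O1 double-bonded to it. The six-membered ring runs C2, C3, C7, C5 and then two methylene carbons. C3 and C7 share its one double bond, and C7 carries a methyl group.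

Now the changes, told once for both. C2-C9 breaks and C5-C9 breaks, leaving C9 and O1 as a separate molecule, and C9-O1 rises to a triple bond. In the ring, C2-C3 rises to a double bond, C7-C5 rises to a double bond, and C3-C7 drops to a single bond.

The one changed group is on C3. In the 3-fluorophenyl member it is a 3-fluorophenyl ring, bonded to C3 through a ring carbon. In the trifluoromethoxy member it is a trifluoromethoxy group, bonded to C3 through its oxygen. On both sides the group sits on C3, an atom whose bonds change: C3 is an end of C2-C3 and of C3-C7. C3 is also next to C2, a carbon that has a bond to C9 on the left-hand side only. On the right-hand side, C3 is an inner carbon of the diene.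

Lower means further towards the negative; at 1.0 kcal/mol or less apart, two reaction energies are too close to call; the four reaction energies are computed at B3LYP-D3(BJ)/def2-SVP for the gas phase; reactants and products keep the structures optimised at B3LYP-D3(BJ)/def2-SVP, where their harmonic frequencies are computed as well; either member's reaction energy is a difference between the separate, relaxed molecules of the two sides: right-hand side less left-hand side; each free energy is that of ideal gases at 1 atm and 298.15 K; where one molecule becomes two, vibration is traded for the free motion of a further molecule, and the entropy so gained puts the reaction energy in free energy below the electronic one.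

Taken in electronic energy, the reaction energy is 14.1 kcal/mol in the 3-fluorophenyl member's case and 10.6 kcal/mol in the trifluoromethoxy member's; the trifluoromethoxy member's reaction energy is the lower of the two, by 3.5 kcal/mol.

In free energy, -1.0 kcal/mol is computed as the reaction energy of the 3-fluorophenyl member, -3.3 kcal/mol as that of the trifluoromethoxy member, so that the trifluoromethoxy member lies 2.3 kcal/mol lower.

Run the trifluoromethoxy member's reaction forwards and the 3-fluorophenyl member's backwards, on paper: the energy of that exchange is the trifluoromethoxy member's reaction energy less the 3-fluorophenyl member's.

The 3-fluorophenyl member's reaction energy shifts by -15.1 kcal/mol between electronic energy and free energy; the trifluoromethoxy member's shifts by -13.9 kcal/mol; the difference was -3.5 kcal/mol and becomes -2.3 kcal/mol: a change of 1.2 kcal/mol.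

The count for this class covers 320 pairs built from 264 reactions: a reaction energy shifts by 14.8 kcal/mol in the median, a difference by 0.3 kcal/mol (sizes only); eight in ten differences change by 0.7 kcal/mol at most; ranking is possible in electronic energy for 192 pairs: in free energy the ranking comes out the same in 163, opposite in none, too close to call in 29; this pair was itself counted.

For one more pair from the class, estimate the difference in free energy by the one in electronic energy; eight times out of ten the two lie within 0.7 kcal/mol; of the 192 ranked pairs the ranking survives in 163; the 0.3 kcal/mol of a difference compares with 14.8 kcal/mol for a reaction energy on its own: at least double; the 0.7 kcal/mol reflects how the differences scatter, not how accurate the harmonic treatment is.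

Carried over unchanged, this pair's difference would be off by 1.2 kcal/mol, outside the 0.7 kcal/mol allowed; in electronic energy as in free energy, the lower reaction energy belongs to the trifluoromethoxy member.

How often such an estimate holds was counted on some computed cases of the class; for further cases it may hold less often.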